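Shown `CC[NH+:1](CC)[BH3-:8].FC[CH:7]=[O:5]>>CC[N:1](CC)[BH2:8].FC[CH2:7][OH:5]`, the forecaster reasoned that the fluoromethyl group beside C7 should activate the carbonyl group toward attack by the hydride on B8. As drawn, from left to right, this step is a transfer of two hydrogens from an amine borane to a carbonyl group. Partner A is `[BH3-:8][NH+:1](CC)CC`, which bears N1, H1, B8 and H8, and partner B is `[O:5]=[CH:7]CF`, which bears O5 and C7.

As drawn, N1 carries two ethyl groups, H1 and B8, and bears a formal positive charge, while B8 bears a formal negative charge and has H8 among its three hydrogens. In partner B, C7 carries the fluoromethyl group and is doubly bonded to O5. Two bonds form, H1-O5 and H8-C7, and two break, H1-N1 and B8-H8. C7-O5 drops to a single bond. The products as drawn are `[OH:5][CH2:7]CF`, with the former H8 on C7 and the former H1 on O5, and `[BH2:8][N:1](CC)CC`, with B8 still bonded to N1 and no formal charge on either atom. The drawing fixes which bonds change and leaves open how high the climb is and how the four changes stand at the saddle point.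

The forecaster argued that the two ethyl groups on N1 should make the borane end more hydridic. It reasoned that the fluoromethyl group should also make O5 a slightly poorer proton acceptor. The forecaster judged that the activation at C7 should count for more than that loss at O5. It expected a barrier somewhat below that of an unactivated aldehyde. The forecaster pictured the hydride moving ahead of the proton, because the proton transfer would be strongly downhill once an alkoxide-like oxygen had formed. It expected B8-H8 to be well stretched at the saddle point, while H1-N1 should be only modestly elongated. From those two bonds and a moderately exothermic step, the forecaster concluded that the transition state should be central.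

The discussion now keeps to this one step as the calculation models it, and the height of the climb is the opening matter. Unless something else is named, barriers are counted from the complex of the two partners and given in electronic energy, in the gas phase, at ωB97M-V/def2-TZVP//B3LYP-D3(BJ)/def2-SVP. In the calculation, with the saddle point and the minima on both sides kept as optimised at B3LYP-D3(BJ)/def2-SVP, the barrier in electronic energy above the complex of the two partners in the gas phase comes to 9.3 kcal/mol at B3LYP-D3(BJ)/def2-SVP, 10.6 kcal/mol at B3LYP-D3(BJ)/def2-TZVP, 10.6 kcal/mol at M06-2X/6-311+G(d,p), 12.3 kcal/mol at ωB97X-D/6-311+G(d,p) and 13.2 kcal/mol at ωB97M-V/def2-TZVP. The blind forecast of 21.0 kcal/mol for the barrier in electronic energy above the complex of the two partners at ωB97M-V/def2-TZVP//B3LYP-D3(BJ)/def2-SVP in the gas phase proved 7.8 kcal/mol too high.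

Across the whole path, the computed profile arrives at a reaction energy that comes to -16.7 kcal/mol in electronic energy between the minima at the two ends of the path at ωB97M-V/def2-TZVP//B3LYP-D3(BJ)/def2-SVP in the gas phase. Each partner is deformed at the saddle point, and the electronic distortion energy of partner B at B3LYP-D3(BJ)/def2-SVP in the gas phase, 15.0 kcal/mol, is smaller than that of partner A, 18.1 kcal/mol. Beside these figures stands an electronic interaction energy of -37.2 kcal/mol between the two distorted partners at the transition state at B3LYP-D3(BJ)/def2-SVP in the gas phase. Turning to the frontier orbitals, the gap from the HOMO of partner B to the LUMO of partner A at B3LYP-D3(BJ)/def2-SVP, 8.3 eV, is larger than the gap from the HOMO of partner A to the LUMO of partner B at B3LYP-D3(BJ)/def2-SVP, 5.9 eV.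

The bonds to the two moving hydrogens can now be taken one at a time. For the proton's departure from nitrogen, the path opens with H1-N1 at 1.03 Å at the reactant end of the path and the saddle point has H1-N1 at 1.12 Å at the transition state. The forecast of 1.15 Å for H1-N1 proved 0.03 Å too long, which counts as a hit.

The optimised structures around boron have B8-H8 at 1.22 Å at the reactant end of the path and then B8-H8 at 1.39 Å at the transition state. The forecast of 1.38 Å for B8-H8 proved 0.01 Å too short, which counts as a hit.

The new bonds to O5 and C7 appear in the same saddle-point structure as H1-O5 at 1.41 Å and H8-C7 at 1.35 Å. The path closes with H1-O5 at 0.97 Å at the product end of the path and H8-C7 at 1.11 Å.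

The look of the transition state is a question for the bond orders. By bond order is meant the Wiberg bond order in the IAO basis, by charge the IAO charge, at B3LYP-D3(BJ)/def2-SVP. Among the bonds that break, the bond order of B8-H8 at the transition state, 0.48, is smaller than that of H1-N1, 0.62. Among the bonds that form, the bond order of H8-C7 at the transition state, 0.45, is larger than that of H1-O5, 0.26. The heavy-atom framework has a C7-O5 bond order of 1.36 at the transition state and a B8-N1 bond order of 0.90. Between the two partners, partner A has given up 0.32 e of charge at the transition state, and partner B has taken up 0.32 e of charge at the transition state. The calculation assigns a synchronicity of 0.79 at the transition state, and along the path the bonds change in one stage. Counted from end to end of the path, B8-H8 has made 50% of its change in bond order at the transition state, and H8-C7 has made 48% of its change in bond order. For the hydrogen passing from N1 to O5, H1-N1 has made 25% of its change in bond order, and H1-O5 has made 25% of its change in bond order. The four forming and breaking bonds have made 37% of their change in bond order on average. The blind forecast that the transition state would be central does not hold: the transition state is early.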